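Stand with me at the reactant end of the path, where every bond is still as drawn. You have two molecules. One is `CCC=[N+]=[N-]`, with labels `CC[CH:1]=[N+:2]=[N-:7]`: an ethyl group on C1, then C1 joined to N2, then N2 joined to the terminal N7, with a formal positive charge on N2 and a formal negative charge on N7. The other is `CC1=CC1`, with labels `C[C:3]1=[CH:9]C1`: a ring of three carbons whose double bond runs between C3, which carries a methyl group, and C9, which carries a hydrogen.

Now look at the product, `CC[C@@H:1]1[N:2]=[N:7][C@H:9]2C[C@@:3]12C`. What has to happen? C1-C3 forms and N7-C9 forms. C3-C9 drops to a single bond, and so does C1-N2. The three-carbon ring stays whole and ends up sharing the C3-C9 edge with a new ring of five atoms, made of C1, N2, N7, C9 and C3. At the transition state the reacting atoms form a ring of five atoms too.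

That leaves you with open questions. Where along the path does the transition state lie? How high is it? And how do the bonds change along the way?

Two conventions, and then we walk. On the bonds, bond orders are Wiberg bond orders in the IAO basis and charges are IAO charges. On the energies, energies are given in electronic energy at B3LYP-D3(BJ)/def2-SVP in the gas phase, unless something else is named, and a barrier is counted from the complex of the two partners.

Keep your eye on the two gaps, C1 to C3 and N7 to C9, and read both the distance and the bond order across each. 25% into the stretch of the path in which the bonds change, the electronic energy at B3LYP-D3(BJ)/def2-SVP in the gas phase stands at 10.8 kcal/mol above the complex of the two partners; C1-C3 is 2.37 Å long (bond order 0.22), N7-C9 is 2.42 Å long (0.19).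

Where is the top? In the calculation, the transition state comes at 29% of the stretch of the path in which the bonds change. What does that say about its character? Here, judged by how far the bond changes have come, the transition state is early.

How high is it, then? The path's own top gives a barrier of 11.0 kcal/mol in electronic energy above the complex of the two partners at B3LYP-D3(BJ)/def2-SVP in the gas phase. Single-point energies on the same geometries give a barrier of 13.2 kcal/mol in electronic energy above the complex of the two partners at ωB97M-V/def2-TZVP//B3LYP-D3(BJ)/def2-SVP in the gas phase.

Now walk on past the top. Look again at the same two gaps, and check where the energy stands relative to your starting complex. 51% into the stretch of the path in which the bonds change, the electronic energy at B3LYP-D3(BJ)/def2-SVP in the gas phase stands at 2.9 kcal/mol above the complex of the two partners; C1-C3 is 2.06 Å long (bond order 0.60), N7-C9 is 2.16 Å long (0.51).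

Do the changes come in separate episodes? As computed, along the path the bonds change in one stage.

You can also ask of each new bond where its own midpoint lies. For the carbon-carbon contact, C1-C3 reaches half of its change at 44% of the stretch of the path in which the bonds change. For the nitrogen-carbon contact, N7-C9 reaches half of its change at 51% of that stretch.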